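Let us put both pairs on the board. The dienes are `C=C/C=C/C`, the methyl member, and `C=C/C=C/Cl`, the chloro member, and the partner in both is `C=C(Br)C=O`. We number the atoms as in `C/[CH:3]=[CH:2]/[CH:7]=[CH2:1].O=C[C:4](Br)=[CH2:6]>>C[C@H:3]1[CH:2]=[CH:7][CH2:1][CH2:6][C@@:4]1(Br)C=O`. C4 carries a bromine and an aldehyde group, while C1 and C6 are methylene ends. Two bonds form, C1-C6 and C3-C4, and C7-C2 rises to a double bond, while C1-C7, C2-C3 and C4-C6 drop from double to single bonds. The reacting atoms make a ring of six atoms at the transition state, which in both members is endo, with the aldehyde carbonyl group s-cis to the C4-C6 double bond. The one change sits on C3, the diene terminus that gains a bond to C4: a methyl group in one member, a chlorine in the other. The varied group stands directly on a reacting atom.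

The forecaster reasoned that the methyl group would donate electrons to the diene and raise its highest occupied orbital. The forecaster expected a stronger interaction with the electron-poor dienophile to follow. It reasoned that the chlorine would lower the diene's orbital energies and make it a poorer partner. The forecaster judged that the two groups would be close in size at the forming bond, and that the electronic effect should decide. The forecaster concluded that the methyl member would have the lower barrier, and it judged how wide the gap would be.

Barriers are counted from the separated molecules; unless something else is named they are given in electronic energy, in the gas phase, at ωB97M-V/def2-TZVP//B3LYP-D3(BJ)/def2-SVP. The blind forecast that the methyl member would have the lower barrier holds: the barrier in electronic energy above the separated molecules at ωB97M-V/def2-TZVP//B3LYP-D3(BJ)/def2-SVP in the gas phase for the chloro member, 15.0 kcal/mol, is higher than that for the methyl member, 13.8 kcal/mol. As for the size of the gap, the blind forecast of 2.5 kcal/mol for the gap by which the methyl member would lie below the other, both barriers taken in electronic energy above the separated molecules at ωB97M-V/def2-TZVP//B3LYP-D3(BJ)/def2-SVP in the gas phase, came out 1.3 kcal/mol too large, which counts as a hit. Going from methyl to chloro on C3, the barrier in electronic energy above the separated molecules at ωB97M-V/def2-TZVP//B3LYP-D3(BJ)/def2-SVP in the gas phase of the chloro member lies 1.2 kcal/mol above that of the methyl member.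

Now we look at each transition state. Bond orders are Wiberg bond orders in the IAO basis and charges are IAO charges, at B3LYP-D3(BJ)/def2-SVP. The group stands on C3. Then we ask about C3-C4, and beside it C1-C6. At the transition state of the methyl member, C3-C4 is less advanced than C1-C6, and at the transition state of the chloro member, C3-C4 is less advanced than C1-C6. The transition state is early in both members. Across the reacting atoms, the two members are about the same in the share of its change in bond order that C1-C6 has made, the share of its change in bond order that C3-C4 has made, the charge on C1, the charge on C6 and the charge on C4, all at the transition state. We come to C3, the atom that carries the group, where the charge on C3 at the transition state of the methyl member, -0.08 e, is more positive than that at the transition state of the chloro member, -0.13 e.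

Now we go on to the products, each a ring of six atoms with the bromine and the aldehyde group on C4. For these two products, the reaction energy in electronic energy between the separate, relaxed molecules of the two sides at ωB97M-V/def2-TZVP//B3LYP-D3(BJ)/def2-SVP in the gas phase for the chloro member, -48.7 kcal/mol, is lower than that for the methyl member, -46.8 kcal/mol. We add two barriers to the board, and here the barrier in electronic energy above the separated molecules at B3LYP-D3(BJ)/def2-SVP in the gas phase for the methyl member, 5.9 kcal/mol, and that for the chloro member, 6.5 kcal/mol, are about the same.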